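`[Au+:2]<-1(<-[C:6]2N(c3c(C)cc(C)cc3C)C=CN2c2c(C)cc(cc2C)C)<-[C:5](CN[C:1](=[O:3])c2ccccc2S[C@@H]2[C@H]3CO[C@H](O3)C(=O)C2)#[CH:4]1>>[Au:2](/[CH:4]=[C:5]1\C[NH+]=[C:1]([O:3]1)c1ccccc1S[C@H]1CC([C@H]2O[C@@H]1CO2)=O)<-[C:6]1N(C=CN1c1c(C)cc(cc1C)C)c1c(cc(C)cc1C)C`

Start at the far end of the drawing, with a bicyclic acetal cage that carries a ketone. A ring carbon of that cage holds a sulfur, and the sulfur leads to a benzene ring. On the neighbouring ring carbon sits the amide carbon C1, with its oxygen O3 double-bonded to it. The amide nitrogen carries a methylene group, and that group leads to C5, which is triple-bonded to the terminal alkyne carbon C4. Both alkyne carbons hold on to the metal, Au2, and that ends the walk.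

The ligands of Au2 at the start include a dimesityl imidazolylidene carbene. Its carbene carbon is C6, bonded to Au2 on the other side from the alkyne.

The neural network potential OrbMol v2 yielded the energies and structures. The whole is a singly charged cation, treated without a counterion.

The step is the closure of a five-membered ring by an amide oxygen on a gold-bound alkyne. By the drawing, C5-O3 forms while Au2-C5 breaks.

A few things stay open in the drawing. How far apart are C5 and O3 at the saddle, and when does Au2 let go of C5? Does Au2 tighten its hold on C4? What happens to C4-C5 and O3-C1 along the way? Does the C6-Au2-C4 line hold up? And what does the step cost?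

Now the shape at the three points. C5-O3 is 2.10 Å in the transition structure and 1.47 Å after the step. Au2-C5 is 2.24 Å before the step, 2.57 Å at the transition state and 2.90 Å after the step. Before the step Au2-C4 is 2.22 Å, at the saddle point 2.11 Å, after the step 2.04 Å. C4-C5 passes from 1.22 Å before the step to 1.25 Å in the transition structure and to 1.31 Å after the step. At the transition state O3-C1 stands at 1.24 Å; it is 1.22 Å before the step and 1.30 Å after the step. The angle C6-Au2-C4 is 175° in the transition structure and 172° after the step.

OrbMol v2 imitates ωB97M-V/def2-TZVPD; a small network trained at this level on similar steps corrected the electronic energies. Now for the energies.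

Gas-phase electronic energy is meant, measured from the starting minimum. This step has a barrier of 5.0 kcal/mol. The path was traced from a single starting conformer. Counted from the start, the final form is 10.4 kcal/mol lower. It also has an activation barrier of 15.4 kcal/mol for the way back.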